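What, if anything, moves along with the barrier when a single group on an alkyne is exchanged and the rest of the reaction stays as drawn?

A sceptic begins with the drawing, and one member is enough for that: `C/[N+:3]([CH2-:2])=[CH:10]/[C:5](C)=[O:4].C[C:9]#[C:8]c1ncco1>>C[N:3]1[CH2:2][C:9](C)=[C:8](c2ncco2)[C@@H:10]1[C:5](C)=[O:4]`. The partner `[CH2-:2]/[N+:3](C)=[CH:10]\[C:5](C)=[O:4]` is the same molecule in all four members, with its methylene end at C2 and a carbonyl group on C10. In the same step C10-C8 forms and C2-C9 forms. N3-C10 drops from a double to a single bond, and C8-C9, a triple bond as drawn, stands as a double bond in the product `CC(=O)[C@H]1C(c2ncco2)=C(C)CN1C`. The drawn product has a five-membered ring.

What differs? The group on C8 varies, and C8 is itself one end of the new bond C10-C8. C9 keeps its methyl group in every member. The drawings fall into two pairs. In `CC#Cc1ncco1` and `CC#Cc1ccco1` the alkyne carbon is joined to a carbon of a ring: the oxazol-2-yl ring has a nitrogen and an oxygen beside that carbon, the 2-furyl ring an oxygen alone. In `CC#CC(F)F` and `CC#CCC#N` the alkyne carbon is joined to an open-chain carbon, which bears two fluorines in the difluoromethyl group and a cyano group in the cyanomethyl group.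

How high is the barrier in each member? That question needs energies, and energies need agreed terms. Here the level is ωB97M-V/def2-TZVP//B3LYP-D3(BJ)/def2-SVP in the gas phase, energies are told in electronic energy and a barrier is measured from the complex of the two partners, save where something else is named. Setting one ring member beside one chain member, the calculation finds that the barrier in electronic energy above the complex of the two partners at ωB97M-V/def2-TZVP//B3LYP-D3(BJ)/def2-SVP in the gas phase for the oxazol-2-yl member, 13.5 kcal/mol, is higher than that for the difluoromethyl member, 12.3 kcal/mol. For the remaining pair, the barrier in electronic energy above the complex of the two partners at ωB97M-V/def2-TZVP//B3LYP-D3(BJ)/def2-SVP in the gas phase for the 2-furyl member, 13.3 kcal/mol, is lower than that for the cyanomethyl member, 14.6 kcal/mol. Across all four members the barriers span a range of 2.3 kcal/mol between the lowest and the highest value of the barrier in electronic energy above the complex of the two partners at ωB97M-V/def2-TZVP//B3LYP-D3(BJ)/def2-SVP in the gas phase in the series.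

Now a second quantity has to be tested, one at a time. One candidate is the energy of the whole reaction, from one end of the path to the other. What does each member give for it? In rising order of the reaction energy in electronic energy between the minima at the two ends of the path at ωB97M-V/def2-TZVP//B3LYP-D3(BJ)/def2-SVP in the gas phase: the difluoromethyl member, -63.5 kcal/mol, and the oxazol-2-yl member, -63.3 kcal/mol, and the cyanomethyl member, -63.2 kcal/mol, about the same; the 2-furyl member, -60.0 kcal/mol.

A geometric test comes next, at the transition state. The bond to measure is the one that reaches the varied position. In rising order of the length of C10-C8 at the transition state: the oxazol-2-yl member, 2.49 Å, and the cyanomethyl member, 2.51 Å, and the difluoromethyl member, 2.51 Å, about the same; the 2-furyl member, 2.63 Å.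

A length leaves open how much of the bonding has been done, and that needs a definition too. By bond order is meant the Wiberg bond order in the IAO basis, at B3LYP-D3(BJ)/def2-SVP. Where on the path does the saddle point stand? The transition state is early in all four members.

Does this survive a look at single bonds? Take the 2-furyl member: C10-C8 has covered 16% of the way to its product bond order at the transition state of the 2-furyl member, and C2-C9 has covered 30% of the way to its product bond order. And what of the average over both forming bonds, member by member? On average the two forming bonds stand at 23% of their change in bond order, and on average the two forming bonds stand at 24% of their change in bond order at the transition state of the cyanomethyl member. For the chain and ring members still open, on average the two forming bonds stand at 22% of their change in bond order at the transition state of the difluoromethyl member, and on average the two forming bonds stand at 22% of their change in bond order at the transition state of the oxazol-2-yl member.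

One question remains for the sceptic: how evenly do the two new bonds change in each member? In rising order of the synchronicity at the transition state: the 2-furyl member, 0.69; the cyanomethyl member, 0.82, and the difluoromethyl member, 0.82, and the oxazol-2-yl member, 0.87, about the same.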